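Look at what hangs on the ring in `N#C[C@H:1]1[C:4](=O)[CH:2]=[C:5]1c1ccccn1>>N#C/[CH:1]=[C:5](/c1ccccn1)[CH:2]=[C:4]=O`. On the left stands a cyclobutenone, a ring of four carbons. C4 is the ketone carbon, with its oxygen outside the ring. On one side of it lies C1, a stereocentre that carries one hydrogen and the cyano group. On the other side lies C2, which carries one hydrogen and is double-bonded to C5. C5 carries the pyridine ring, joined through the carbon next to the pyridine nitrogen, and C5 closes the cycle by its single bond to C1. So the cyano group and the pyridine ring stand on neighbouring ring carbons, C1 and C5, and C1 is also bonded to the ketone carbon.

Now the right-hand side. The ring is gone, and all its carbons are there in one open chain: the cyano group on C1, then C1 to C5, C5 to C2, C2 to C4, and the oxygen on C4. C4-C1 breaks, and no new bond forms in its place. C4-C2 rises to a double bond, which gives the ketene end, with C4 double-bonded to both C2 and its oxygen. C5-C1 rises to a double bond. C2-C5 drops to a single bond. C1 now carries its hydrogen and the cyano group on a double-bonded carbon, so the stereocentre of the starting material is gone. The pyridine ring stays on C5 and the cyano group stays on C1, and the bonds inside those groups are untouched as drawn. The product is drawn with the cyano group and the pyridine ring on opposite sides of the C5-C1 double bond. What does it cost to open this ring?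

No structure was relaxed in a solvent: each number there rests on single points at the gas-phase geometries and is set against the gas phase; energies are electronic, at B3LYP-D3(BJ)/def2-SVP, the barrier counted from the minimum at the reactant end of the path; 0.5 kcal/mol or less counts as about the same. For this ring opening, the calculation finds a barrier of 21.8 kcal/mol in the gas phase. Acetonitrile lowers the barrier by 0.1 kcal/mol in the conductor-like model and raises it by 0.3 kcal/mol in SMD: both count as about the same as in the gas phase. Toluene leaves the barrier unchanged to the tenth of a kcal/mol in the conductor-like model and raises it by 0.5 kcal/mol in SMD: both count as about the same as in the gas phase. Acetonitrile and toluene leave the barrier about where the other does, 0.1 kcal/mol apart, both in the conductor-like model. The charges are IAO charges. The labelled atoms are C1, C2, C4 and C5, the ring carbons of the drawn cyclobutenone, and the bonds that change at them are C4-C1, C4-C2, C5-C1 and C2-C5. The labelled atoms bear 0.21 e more charge, whatever its sign, at the transition state than at the reactant end of the path. Of every 100 steps computed alike whose labelled atoms bear over 0.10 e more charge, signs aside, at the transition state, acetonitrile in the conductor-like model lowers the barrier in 64, leaves it about the same in 20 and raises it in 16: this step is one of the 20 with about the same barrier; in SMD acetonitrile leaves this step's barrier about the same.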